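Start with what is drawn. The reactant `O=C/[CH:5]=[CH:6]/COC/[CH:2]=[CH:7]/[CH:9]=[CH2:3]` is one chain carrying both reacting units. At one end sits a butadiene unit, running C3, C9, C7, C2, with C3 as the free methylene end. At the other end sits the double bond between C5 and C6, and C5 carries the aldehyde group. C2 and C6 are tied to each other through a methylene, an ether oxygen and another methylene. The product is `O=C[C@@H:5]1[CH2:3][CH:9]=[CH:7][C@H:2]2COC[C@H:6]21`. To get there, C3-C5 forms and C2-C6 forms. C3-C9, C7-C2 and C5-C6 each drop to a single bond, while C9-C7 rises to a double bond. The drawn product therefore has a cyclohexene fused to a five-membered ether ring. The path followed here is the one whose transition state is described as cis, with the aldehyde group s-trans to the C5-C6 double bond.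

What would one say from the structures alone? The forecaster reasoned that a cycloaddition of a diene to an alkene bearing a carbonyl group would pass through a single transition state, with both new bonds made in the same stage. The forecaster argued that the aldehyde polarizes the alkene and that C3 should be the nucleophilic end of the diene, so C3-C5 was expected to change before C2-C6; this mistakes C5 for the alkene's electrophilic end, which is the β carbon C6. The forecaster thought the transition state should sit midway between reactant and product. For the barrier, the forecaster reasoned that the short tether would add some cost, while the intramolecular setting and the carbonyl group would keep that cost in the usual range for such ring closures. The forecaster judged that the cis, s-trans arrangement would be somewhat worse than the most compact alternative, and its guessed barrier was nudged upward for that.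

Now to the calculated path, from the reactant end onward. A word on conventions: the level is B3LYP-D3(BJ)/def2-SVP in the gas phase and the energies are given in electronic energy, unless something else is named; a barrier is counted from the minimum at the reactant end of the path. Likewise, the bond orders are of Wiberg's kind, in the IAO basis and the charges are IAO charges.

The thing to watch on the way up is the pair of gaps that must close, one at the free end of the diene and one at the tethered end. On the climb, 23% into the stretch of the path in which the bonds change, the electronic energy at B3LYP-D3(BJ)/def2-SVP in the gas phase stands at 12.6 kcal/mol above the minimum at the reactant end of the path; C3-C5 is 2.55 Å long (bond order 0.12), C2-C6 is 2.39 Å long (0.16).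

How high is the top? The calculation gives a barrier of 16.5 kcal/mol in electronic energy above the minimum at the reactant end of the path at B3LYP-D3(BJ)/def2-SVP in the gas phase. A single-point energy on the same geometry yields a barrier of 20.6 kcal/mol in electronic energy above the minimum at the reactant end of the path at ωB97M-V/def2-TZVP//B3LYP-D3(BJ)/def2-SVP in the gas phase. On the height, the blind forecast of 23.0 kcal/mol for the barrier in electronic energy above the minimum at the reactant end of the path at B3LYP-D3(BJ)/def2-SVP in the gas phase lies 6.5 kcal/mol over the calculated value.

Where along the bond changes does that top lie? The blind forecast that the transition state would be central does not hold: judged by how far the bond changes have come, the transition state is early.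

Past the top, look again at the same two carbon-carbon contacts and at the energy relative to the start. On the product side, 76% into the stretch of the path in which the bonds change, the electronic energy at B3LYP-D3(BJ)/def2-SVP in the gas phase stands at 1.4 kcal/mol below the minimum at the reactant end of the path; C3-C5 is 1.96 Å long (bond order 0.74), C2-C6 is 1.79 Å long (0.83).

Is there any stop along the way? Regarding the form of the profile, the blind forecast that the path would run in one stage holds: the path runs in one stage.

That leaves the question of which new bond goes ahead of the other. The forecast that C3-C5 would change before C2-C6 along the path is one that the numbers lean against: they put C2-C6 ahead, though not by enough on every measure for a firm call.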